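Bonds to make and break, read off the drawing `FC(F)(F)[C:1](=[NH:8])[O:7][CH2:6]/[CH:4]=[CH:5]\c1ccccc1Cl>>FC(F)(F)[C:1]([NH:8][C@@H:5](c1ccccc1Cl)[CH:4]=[CH2:6])=[O:7]`: N8-C5 forms, O7-C6 breaks. The step drawn here, read from left to right, is a [3,3]-sigmatropic rearrangement of an allylic imidate to an amide (the Overman type).

The reactant is built around C1, which carries a trifluoromethyl group, a double bond to N8 and a single bond to O7. N8 bears one hydrogen. O7 is joined to the methylene carbon C6, C6 is joined to C4, and C4 is joined by a double bond to C5. C5 carries one hydrogen and an ortho-chlorophenyl group, and on that double bond the aryl ring and C6 stand cis as drawn. At the saddle point the six atoms N8, C1, O7, C6, C4 and C5 form a ring, and its shape is a chair.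

On the oxygen side, N8-C1 drops to a single bond and C1-O7 rises to a double bond. On the carbon side, C4-C5 drops to a single bond and C6-C4 rises to a double bond. The product has a carbonyl at C1, which keeps its trifluoromethyl group, and N8 now bears C1, C5 and one hydrogen. C5 is a stereocentre, drawn with one definite hand, and C4 and C6 make up a terminal vinyl group on it.

Both barriers count from the reactant at its lowest located minimum, at B3LYP-D3(BJ)/def2-SVP in the gas phase, with geometries and harmonic frequencies of that level; in this class one molecule passes through the saddle point. At absolute zero the vibrations still hold energy, the zero-point energy; its change up to the saddle point corrects the electronic barrier. In electronic energy the barrier is 32.8 kcal/mol, with zero-point energy 31.2 kcal/mol: this step's correction comes to -1.6 kcal/mol. Among 226 steps of this class the correction runs from -1.7 kcal/mol to -0.9 kcal/mol in four cases of five, with -1.2 kcal/mol as its median; the step told here lies inside that range. With 1.2 kcal/mol taken off, the electronic barrier met the barrier with zero-point energy within 0.5 kcal/mol in at least four of five counted steps; the same serves for a further step of the class. The rule's answer for this step is 31.6 kcal/mol, the calculated barrier 31.2 kcal/mol; they part by 0.4 kcal/mol: inside the margin.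

How often such an estimate holds was counted on some computed cases of the class; for further cases it may hold less often.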